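What has to be made and what has to be broken in `O=[N+]([O-])/[CH:6]=[CH:1]/[CH:8]=[CH2:2].C[C:3](C=O)=[CH2:9]>>C[C@:3]1(C=O)[CH2:2][CH:8]=[CH:1][C@@H:6]([N+](=O)[O-])[CH2:9]1`? Reading the labels across the arrow, C2-C3 forms and C6-C9 forms, and those are the two new bonds. No bond is drawn as breaking; the rest is a change of bond order. C8-C1 rises to a double bond. C2-C8 drops to a single bond, C1-C6 drops to a single bond, and C3-C9 drops to a single bond. The drawn product therefore holds a six-membered ring of C3, C2, C8, C1, C6 and C9, with the nitro group on C6 and the methyl and formyl groups on C3. The step drawn here, read from left to right, is a Diels-Alder reaction.

What must a sceptic know before accepting any barrier for this step? The structures it rests on, to begin with. The saddle point and the minima on both sides were optimised at B3LYP-D3(BJ)/def2-SVP. At the saddle point the reacting atoms form a ring of six atoms, and its shape is endo, with the formyl group s-cis to the C3-C9 double bond. Every other level here is a single point on those structures. Three questions remain open: how high is the barrier at each level, what is the reaction energy, and how large is each shift?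

Unless something else is named, barriers are counted from the separated molecules and given in electronic energy, in the gas phase, at B3LYP-D3(BJ)/def2-SVP. The geometry's own level comes to a barrier of 12.7 kcal/mol in electronic energy above the separated molecules at B3LYP-D3(BJ)/def2-SVP in the gas phase. And the whole way from the reactants to the product? Here the calculation arrives at a -41.4 kcal/mol reaction energy in electronic energy between the separate, relaxed molecules of the two sides at B3LYP-D3(BJ)/def2-SVP in the gas phase.

Take the next level, with the structures left as they are. What height does it assign to the saddle point? On those geometries the calculation returns a barrier of 23.7 kcal/mol in electronic energy above the separated molecules at B3LYP/6-31G(d)//B3LYP-D3(BJ)/def2-SVP in the gas phase. For the two sides of the reaction, the same geometries carry a -29.8 kcal/mol reaction energy in electronic energy between the separate, relaxed molecules of the two sides at B3LYP/6-31G(d)//B3LYP-D3(BJ)/def2-SVP in the gas phase. What is the shift, then? Set against B3LYP-D3(BJ)/def2-SVP, B3LYP/6-31G(d)//B3LYP-D3(BJ)/def2-SVP raises the barrier, counted from the separated molecules, by 11.0 kcal/mol; both barriers are in electronic energy in the gas phase.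

One level remains to be checked, again on those structures. What height does this one assign? On the same geometries the computed answer is a barrier of 20.8 kcal/mol in electronic energy above the separated molecules at ωB97X-D/def2-TZVP//B3LYP-D3(BJ)/def2-SVP in the gas phase. Its figure for the two sides is a -41.3 kcal/mol reaction energy in electronic energy between the separate, relaxed molecules of the two sides at ωB97X-D/def2-TZVP//B3LYP-D3(BJ)/def2-SVP in the gas phase. And the shift? Set against B3LYP-D3(BJ)/def2-SVP, ωB97X-D/def2-TZVP//B3LYP-D3(BJ)/def2-SVP raises the barrier, counted from the separated molecules, by 8.1 kcal/mol; both barriers are in electronic energy in the gas phase.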